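`c1c(N)ccc2[c:7](=[S:1])[n:2]([c:6]([CH3:4])nc12)-[c:3]1[cH:9]ccc[c:10]1[CH3:8]`

The part that moves is the aryl ring on N2, which turns about the N2-C3 bond in `c1c(N)ccc2[c:7](=[S:1])[n:2]([c:6]([CH3:4])nc12)-[c:3]1[cH:9]ccc[c:10]1[CH3:8]`. One half of the molecule is a fused pair of rings whose benzene ring carries an amino group, and the other half is the aryl ring attached through C3. The path keeps every bond intact, and the end form is drawn alike with the start form. The motion is a biaryl-type turn through the plane. Around N2-C3, C10 bears a methyl group, C9 bears a hydrogen, C6 bears a methyl group and C7 bears a sulfur substituent. Going through the plane brings C6 past C9 and C7 past C10. The neural network potential OrbMol v2 provided both geometries and energies.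

The forecaster began by noting that three substituents crowded the axis, and reasoned that the rings would sit close to perpendicular, keeping the C10 methyl group away from both S1 and the C6 methyl group. Conjugation between the rings seemed weak, offering little reward for flattening, and slight asymmetry was thought to leave the twist a little short of a right angle. In the flat form, the forecaster judged the contact between H9 and the C6 methyl group serious but manageable, while the passage of the C10 methyl group by S1 looked decisive. Sulfur was large and its bond to C7 long, which pushed S1 outward even as it slightly widened the bay. Relief had to come from splaying the exocyclic bonds, pyramidalising N2 and bending both rings out of plane, all of it costly. The forecaster then started from a comparable carbonyl compound, added several units for replacing oxygen with sulfur, and added a little for losing any residual favourable interaction in the perpendicular form. The outcome was a high barrier, consistent with stable atropisomers.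

The calculation then gives the geometry along the path. The potential approximates ωB97M-V/def2-TZVPD. The angle between the two ring planes is about 90° at the start, 13° in the transition structure and about 90° at the end. The guess of 85° for the twist at the start was about 5° too narrow. The dihedral angle C6-N2-C3-C10 measures 176° in the transition structure. N2-C3 goes from 1.44 Å through 1.43 Å at the saddle point to 1.44 Å. The angle N2-C3-C9 runs from 119° through 115° at the transition state to 119°. The contacts at the two edges of the turning ring come next. On the edge where C6 faces C9, the closest contact at the transition state is H4···H9 at 2.33 Å. Where C7 passes C10, the nearest approach is S1···H8 at 2.59 Å.

How much energy does the turn cost? Numbers mean gas-phase electronic energy, measured from the starting form. The molecule makes a climb of 36.0 kcal/mol to the saddle point. The path was followed from a single starting conformer. For the barrier the guess, 36.0 kcal/mol, equals what was computed. End minus start is 0.0 kcal/mol, too little to call one the lower. The passage with C6 facing C10 was not computed.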